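`COC[C:6]1=[CH:5][C@@H:9]([SiH3:4])[CH:8]=[CH:2]1`

The reactant is built on a five-membered carbon ring. One ring carbon, C9, carries the silyl group, whose silicon is labelled Si4, and one hydrogen. The two ring neighbours of C9 are C5 and C8, and each of them stands at one end of a drawn double bond: C5 is doubly bonded to C6, and C8 is doubly bonded to C2. The remaining ring bond joins C2 to C6 and is drawn single. The only other substituent is a methoxymethyl group on C6, an atom bonded to neither C8 nor C9. The labelled reaction is `COC[C:6]1=[CH:5][C@@H:9]([SiH3:4])[CH:8]=[CH:2]1>>COC[C:6]1=[CH:2][C@H:8]([SiH3:4])[CH:9]=[CH:5]1`. In the drawn product the silyl group stands on C8, and C9 carries no silicon. Si4-C8 forms and Si4-C9 breaks. C9-C5 rises to a double bond and C2-C6 rises to a double bond, while C8-C2 drops to a single bond and C6-C5 drops to a single bond. As drawn, from left to right, this step is a [1,5]-sigmatropic shift of a silyl group around a cyclopentadiene ring.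

From the structures alone, one would expect the silicon to keep to one face of the ring as it moves from C9 to C8. The forecaster reasoned that the large, diffuse valence orbitals of silicon could bridge two ring carbons at once. The forecaster pictured a transition state with silicon above the C8 to C9 edge and with both partial bonds of comparable length. The ring should then carry a delocalised electron distribution. The forecaster argued that long, polarisable carbon-silicon bonds would make for an easy migration. The forecaster judged the ether oxygen to be out of conjugation with the ring, and it reasoned that the group on C6 could exert only a weak influence on the barrier. The forecaster assumed that reactant and product would be nearly isoenergetic, and it concluded that the transition state should be central. The breaking of Si4-C9 and the forming of Si4-C8 were expected to run in concert, with neither ahead of the other. The forecaster expected a single smooth stage through one transition state, and it guessed a figure for the barrier from these considerations.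

The drawing fixes which atoms are joined; how high the path climbs and how the two bonds at silicon change along the way are questions for the calculation. Following the path requires two conventions. Barriers are counted from the minimum at the reactant end of the path; unless something else is named they are given in electronic energy, in the gas phase, at B3LYP-D3(BJ)/def2-SVP. Throughout, by bond order is meant the Wiberg bond order in the IAO basis.

Along the path, the thing to watch in the molecule is the pair of bonds at silicon, one to C9 and one to C8. On the climb, 24% into the stretch of the path in which the bonds change, the electronic energy at B3LYP-D3(BJ)/def2-SVP in the gas phase stands at 8.0 kcal/mol above the minimum at the reactant end of the path; Si4-C8 is 2.40 Å long (bond order 0.14), Si4-C9 is 1.97 Å long (0.72).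

The next question concerns the summit. Where along the stretch does the transition state lie? The transition state lies at 50% of the stretch of the path in which the bonds change. Regarding position, the blind forecast that the transition state would be central holds: judged by how far the bond changes have come, the transition state is central.

How high is that summit? The calculation finds, at the saddle point, a barrier of 14.7 kcal/mol in electronic energy above the minimum at the reactant end of the path at B3LYP-D3(BJ)/def2-SVP in the gas phase. Right beside it stands a barrier of 13.0 kcal/mol in electronic energy above the minimum at the reactant end of the path at ωB97M-V/def2-TZVP//B3LYP-D3(BJ)/def2-SVP in the gas phase. The blind forecast of 15.0 kcal/mol for the barrier in electronic energy above the minimum at the reactant end of the path at B3LYP-D3(BJ)/def2-SVP in the gas phase lies 0.3 kcal/mol over the calculated value and counts as a hit.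

And do the two bonds at silicon change together or one after the other? The place to look is the midpoint of each change. Si4-C8 reaches half of its change at 50% of the stretch of the path in which the bonds change, and Si4-C9 reaches half of its change at 50% of that stretch. As to the sequence, the blind forecast that the two bonds would change together along the path is left without a verdict here.

A further point on the far side of the summit shows the same pair of bonds. 76% into the stretch of the path in which the bonds change, the electronic energy at B3LYP-D3(BJ)/def2-SVP in the gas phase stands at 7.8 kcal/mol above the minimum at the reactant end of the path; Si4-C8 is 1.98 Å long (bond order 0.72), Si4-C9 is 2.39 Å long (0.14). At 76% of that stretch the path is not yet at its end: the energy there lies 8.5 kcal/mol above the minimum at the product end of the path. The calculation arrives at a reaction energy of -0.7 kcal/mol in electronic energy between the minima at the two ends of the path at B3LYP-D3(BJ)/def2-SVP in the gas phase.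

How many stages does the path have, from end to end? The blind forecast that the path would run in one stage holds: the path runs in one stage.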